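`c1ccc([N+:2](=[CH2:4])[O-:9])cc1.N#CC[C:3]#[CH:6]>>N#CC[C:3]1=[CH:6][CH2:4][N:2](c2ccccc2)[O:9]1`

`C1CC1[N+:2](=[CH2:4])[O-:9].N#CC[C:3]#[CH:6]>>N#CC[C:3]1=[CH:6][CH2:4][N:2](C2CC2)[O:9]1`

The pair shown is made of two reactions of a single class: from left to right as drawn, a 1,3-dipolar cycloaddition of a nitrone to an alkyne each time.

The single change from one reaction to the other is the group on N2: the phenyl member carries a phenyl ring there, the cyclopropyl member a cyclopropyl ring. On the left-hand side of each reaction stand two molecules. One is the nitrone, in which N2 bears a formal positive charge, a double bond to the methylene carbon C4 and a single bond to O9, which bears a formal negative charge. The other, common to both members, is a terminal alkyne with C3 triply bonded to C6 and a cyanomethyl group on C3. On the right-hand side stands one neutral molecule, built on a five-membered ring of C3, C6, C4, N2 and O9. C4-C6 and O9-C3 are the two new bonds. C4-N2 drops to a single bond, and C6-C3 drops to a double bond. No bond is gone outright: every pair of atoms bonded on the left-hand side stays bonded on the right-hand side. The varied group sits directly on N2, an atom whose bonds change, both in the nitrone and in the ring of the product.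

The same structures, those optimised at B3LYP-D3(BJ)/def2-SVP, are used at both levels; what is compared throughout is the electronic reaction energy in the gas phase; lower means further towards the negative; at 1.0 kcal/mol or less apart, two reaction energies are too close to call; a reaction energy is, for both members, the difference between the separate, relaxed molecules of the two sides, left-hand side subtracted from right-hand side.

At B3LYP-D3(BJ)/def2-SVP the reaction energy of the phenyl member is -58.1 kcal/mol and that of the cyclopropyl member -54.0 kcal/mol; the two differ by 4.1 kcal/mol, with the phenyl member the lower.

The reaction energies at B3LYP-D3(BJ)/def2-TZVP are -50.2 kcal/mol (the phenyl member) and -47.9 kcal/mol (the cyclopropyl member); the difference comes to 2.3 kcal/mol, and the lower value belongs to the phenyl member.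

Run the cyclopropyl member's reaction forwards and the phenyl member's backwards, on paper: the energy of that exchange is the cyclopropyl member's reaction energy less the phenyl member's.

As the level changes, the phenyl member's reaction energy shifts by +7.9 kcal/mol, the cyclopropyl member's by +6.1 kcal/mol; that takes the difference from +4.1 kcal/mol to +2.3 kcal/mol: a change of 1.8 kcal/mol.

Within the class (301 counted pairs from 307 reactions), a pair's difference changes by a median of 0.6 kcal/mol, against 7.6 kcal/mol for a reaction energy alone, both as sizes; in eight pairs out of ten the change is 1.0 kcal/mol or less; a lower member can be named at B3LYP-D3(BJ)/def2-SVP in 193 pairs: at B3LYP-D3(BJ)/def2-TZVP the same member is lower in 177, the other in none, and the call is too close in 16; this pair is part of that count.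

If a further pair from the class is to be judged, the difference at B3LYP-D3(BJ)/def2-SVP is kept as the estimate at B3LYP-D3(BJ)/def2-TZVP, with 1.0 kcal/mol either way covering eight cases out of ten; in 177 of the 193 ranked pairs the lower member stays the same; for a single reaction energy the median shift is 7.6 kcal/mol, two times the difference's 0.6 kcal/mol or more; the 1.0 kcal/mol reflects how the differences scatter, not how accurate either level is.

Carried over unchanged, this pair's difference would be off by 1.8 kcal/mol, outside the 1.0 kcal/mol allowed; the phenyl member stays the lower member, at B3LYP-D3(BJ)/def2-SVP and at B3LYP-D3(BJ)/def2-TZVP.

How often such an estimate holds was counted on some computed cases of the class; for further cases it may hold less often.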